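The reactant `Cc1coc(=O)o1` is a five-membered ring built from two ring oxygens, a carbonyl carbon and two ring carbons drawn with a double bond between them. In the labelled form `C[c:3]1o[c:5](=O)[o:7][cH:4]1`, C3 carries the methyl group and is joined to C4 and to the unlabelled ring oxygen. C4 carries a hydrogen and is joined to O7. C5 lies between the two ring oxygens and bears the carbonyl oxygen outside the ring. The product `C[C@:3]1([CH:4]=[O:7])O[C:5]1=O` is a three-membered ring made of C3, the unlabelled oxygen and C5, and C5 keeps its carbonyl oxygen. C3 now holds four different neighbours: the methyl group, the ring oxygen, C5 and the aldehyde carbon C4. Reading the two drawings side by side gives the bookkeeping. C5-C3 forms and C5-O7 breaks, so C5 passes from O7 to C3. C4-O7 rises to a double bond, which turns C4 and O7 into the aldehyde group. C3-C4 drops to a single bond. The atoms that take part are C3, C4, O7 and C5, and at the saddle point these reacting atoms form a ring of four atoms. Everything is written as one step of a single molecule.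

How high is the barrier of this step, and how much does the number move when the level changes? The saddle point and the minima on both sides were optimised at one level, and every other level is a single point on those geometries. For the energies a convention is needed: the level is B3LYP-D3(BJ)/def2-SVP in the gas phase and the energies are given in electronic energy, unless something else is named; a barrier is counted from the minimum at the reactant end of the path. For the geometry's own level the calculation gives a barrier of 66.7 kcal/mol in electronic energy above the minimum at the reactant end of the path at B3LYP-D3(BJ)/def2-SVP in the gas phase. The product minimum is placed by a reaction energy in electronic energy between the minima at the two ends of the path at B3LYP-D3(BJ)/def2-SVP in the gas phase that comes to 34.3 kcal/mol. What does the dispersion term contribute? With that term left out the calculation gives a barrier of 66.9 kcal/mol in electronic energy above the minimum at the reactant end of the path at B3LYP/def2-SVP//B3LYP-D3(BJ)/def2-SVP in the gas phase, and at B3LYP-D3(BJ)/def2-SVP, in electronic energy, the D3(BJ) dispersion term moves the barrier, counted from the minimum at the reactant end of the path, by 0.2 kcal/mol, which counts as about the same. The reaction energy there is a reaction energy in electronic energy between the minima at the two ends of the path at B3LYP/def2-SVP//B3LYP-D3(BJ)/def2-SVP in the gas phase that comes to 34.5 kcal/mol. Next come the two levels with the other basis set. The first of them yields a barrier of 71.2 kcal/mol in electronic energy above the minimum at the reactant end of the path at M06-2X/def2-TZVP//B3LYP-D3(BJ)/def2-SVP in the gas phase. As for the shift, set against B3LYP-D3(BJ)/def2-SVP, M06-2X/def2-TZVP//B3LYP-D3(BJ)/def2-SVP raises the barrier, counted from the minimum at the reactant end of the path, by 4.4 kcal/mol, both in electronic energy in the gas phase. For the product end this level gives a reaction energy in electronic energy between the minima at the two ends of the path at M06-2X/def2-TZVP//B3LYP-D3(BJ)/def2-SVP in the gas phase that comes to 35.8 kcal/mol. The remaining level yields a barrier of 68.0 kcal/mol in electronic energy above the minimum at the reactant end of the path at ωB97M-V/def2-TZVP//B3LYP-D3(BJ)/def2-SVP in the gas phase, along with a reaction energy in electronic energy between the minima at the two ends of the path at ωB97M-V/def2-TZVP//B3LYP-D3(BJ)/def2-SVP in the gas phase that comes to 34.1 kcal/mol. As for its shift, set against B3LYP-D3(BJ)/def2-SVP, ωB97M-V/def2-TZVP//B3LYP-D3(BJ)/def2-SVP raises the barrier, counted from the minimum at the reactant end of the path, by 1.3 kcal/mol, both in electronic energy in the gas phase.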